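`C[C:7](C)=[CH:1]O.C[CH2:9][CH:6]=O`

The bonds to be made are C9-C7 and C6-C1, and the bond to be broken is C9-C6, in the reaction `C[C:7](C)=[CH:1]O.C[CH2:9][CH:6]=O>>C[C:7](C)([CH:1](O)[CH:6]=O)[CH2:9]C`. The steps of its class are taken from two public data sets and computed anew: those in which the same pattern of bonds between the same elements forms, breaks and changes in order. One partner, `C[C:7](C)=[CH:1]O`, is an enol. Its C1 carries a hydroxyl group and one hydrogen and is joined by a double bond to C7, which carries two methyl groups and no hydrogen. The other partner, `C[CH2:9][CH:6]=O`, is propanal. Its C6 is the aldehyde carbon, with a double bond to oxygen and one hydrogen, and C9 is the methylene carbon next to it, with two hydrogens and a methyl group. The single bond C9-C6 is the one bond that this step breaks, and it divides propanal into an ethyl group, built on C9, and a formyl group, built on C6. Each of these two groups then finds a new place on one carbon of the enol's double bond. C7-C1 drops to a single bond in the same step. At the saddle point the reacting atoms C9, C7, C1 and C6 form a ring of four atoms. As drawn, no hydrogen changes its place between the two sides of the arrow, the hydroxyl group stays on C1, and the carbon-oxygen double bond stays on C6. No species in the step carries a formal charge. In the open-chain product, C7 bears two methyl groups, the ethyl group and C1, and C1 bears the hydroxyl group, one hydrogen, C7 and the formyl group. Electronic energies in the gas phase, barriers from the separated molecules; both levels on geometries from B3LYP-D3(BJ)/def2-SVP. 66.2 kcal/mol at M06-2X/def2-TZVP, 66.4 kcal/mol at ωB97M-V/def2-TZVP: this step's barrier moves by +0.2 kcal/mol between the two. For that change the class's median is +0.1 kcal/mol over 189 steps computed alike; eight of ten lie between -1.0 kcal/mol and +1.5 kcal/mol; this step lies inside that span. The class's median move, +0.1 kcal/mol, is small: what counts on a next step of this class computed alike is the allowance: the barrier at M06-2X/def2-TZVP with the median added came within 1.4 kcal/mol of the barrier at ωB97M-V/def2-TZVP in eight of ten or more of these steps. For this step too the sum came within the allowance: 66.3 kcal/mol, 0.1 kcal/mol from its barrier at ωB97M-V/def2-TZVP; with nothing added the two barriers lie 0.2 kcal/mol apart; this step is one of the 189 steps counted.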